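`CCC[C:9](=[O:4])[C:5]1=[C:1]([CH3:2])CCC1`

The carbonyl carbon C9 carries O4, a propyl chain and the ring carbon C5. The ring has five members. C5 is doubled to C1, and C1 bears the methyl carbon C2, one of whose hydrogens is H2. Read along the chain, C2 is bonded to C1, C1 to C5, C5 to C9 and C9 to O4; H2 travels from one end of that chain to the other.

The step as drawn is `CCC[C:9](=[O:4])[C:5]1=[C:1]([CH3:2])CCC1>>CCC/[C:9]([OH:4])=[C:5]1\CCC[C:1]1=[CH2:2]`.

The step drawn here, read from left to right, is a [1,5] sigmatropic shift of hydrogen from a methyl group, cis to the carbonyl group, to the oxygen of an enone or enal, giving a dienol.

In the drawing, H2-O4 forms and H2-C2 breaks. C2-C1 and C5-C9 each rise to a double bond, while C1-C5 and C9-O4 each drop to a single bond.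

From the structures one would expect the conjugated enone to give a less stable dienol, so the step should cost energy. The forecaster reasoned that the barrier would be that cost on top of an intrinsic one for stretching H2-C2. The forecaster argued that a step costing energy would have a transition state resembling the dienol more than the ketone, and that this transition state would lie late. The forecaster pictured the shift as one stage through a single saddle with no intermediate. The forecaster thought that the bond to carbon would have to weaken before the oxygen could bind the hydrogen, and it expected H2-C2 to change before H2-O4.

Now the calculation. Unless something else is named, barriers are counted from the minimum at the reactant end of the path and given in electronic energy, in the gas phase, at B3LYP-D3(BJ)/def2-SVP. In what follows, by bond order is meant the Wiberg bond order in the IAO basis, by charge the IAO charge.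

The atoms to watch along the path are H2, C2 and O4. Once 6% of the stretch of the path in which the bonds change lies behind, the electronic energy at B3LYP-D3(BJ)/def2-SVP in the gas phase has come to 10.4 kcal/mol above the minimum at the reactant end of the path; H2-O4 measures 1.82 Å (bond order 0.05), H2-C2 measures 1.10 Å (0.88).

Where does the transition state lie? The transition state comes at 44% of the stretch of the path in which the bonds change.

What do H2-O4 and H2-C2 measure at that point? Once 44% of the stretch of the path in which the bonds change lies behind, the electronic energy at B3LYP-D3(BJ)/def2-SVP in the gas phase has come to 28.9 kcal/mol above the minimum at the reactant end of the path; H2-O4 measures 1.24 Å (bond order 0.43), H2-C2 measures 1.41 Å (0.43).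

The blind forecast that the transition state would be late does not hold: the two forming and breaking bonds have made 54% of their change in bond order at the transition state, on average: by that measure (under 40% early, over 60% late) it is central; where it lies on the way, in per cent of the stretch, is another measure.

How high is that saddle? The climb to it comes out as a 31.8 kcal/mol barrier at ωB97M-V/def2-TZVP//B3LYP-D3(BJ)/def2-SVP in the gas phase, in electronic energy, above the minimum at the reactant end of the path. Beside it stands a 28.9 kcal/mol barrier at B3LYP-D3(BJ)/def2-SVP in the gas phase, in electronic energy, above the minimum at the reactant end of the path. The blind forecast of 33.0 kcal/mol for the barrier in electronic energy above the minimum at the reactant end of the path at B3LYP-D3(BJ)/def2-SVP in the gas phase turned out 4.1 kcal/mol too high.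

Do H2-O4 and H2-C2 change together or one after the other? At the transition state, H2-C2 and H2-O4 are about equally far along. Along the path, H2-C2 is half changed at 41% of the stretch of the path in which the bonds change, and H2-O4 is half changed at 43% of that stretch. On the sequence, the blind forecast that H2-C2 would change before H2-O4 along the path stays open: the calculation does not settle it.

And the shape of the path? The forecast that the path would run in one stage holds: the path runs in one stage.

Back to H2, C2 and O4 once more. Once 96% of the stretch of the path in which the bonds change lies behind, the electronic energy at B3LYP-D3(BJ)/def2-SVP in the gas phase has come to 17.0 kcal/mol above the minimum at the reactant end of the path; H2-O4 measures 0.98 Å (bond order 0.77), H2-C2 measures 1.89 Å (0.07).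

The point at 96% of that stretch is not the path's end: its energy stands 4.0 kcal/mol above the minimum at the product end of the path. The calculation closes with a 13.0 kcal/mol reaction energy at B3LYP-D3(BJ)/def2-SVP in the gas phase, in electronic energy, between the minima at the two ends of the path.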